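As drawn in `CCO[C-:9]([CH:3]=[CH2:2])[N+:5]#[C:7]C>>CCO[C:9]1=[CH:3][CH2:2][C:7](C)=[N:5]1`, the carbanion carbon C9 carries an ethoxy group and a vinyl group, whose inner carbon is C3 and whose terminal methylene carbon is C2. C9 is also bonded to the positively charged nitrogen N5, which is triple-bonded to C7, and C7 carries a methyl group. The reactant is neutral overall, with its two formal charges on the neighbouring atoms C9 and N5. In the reaction, the new bond C7-C2 forms between the terminal methylene carbon and the methyl-bearing carbon, joining the two ends of the chain C2, C3, C9, N5, C7. C9-C3 rises to a double bond, and C3-C2 drops to a single bond. The triple bond between N5 and C7 becomes a double bond, and the formal charges are gone. The product is a neutral five-membered ring containing one nitrogen atom, and C7 now bears the ring methylene carbon C2 in addition to its methyl group.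

For this reaction's class there is a card (a summary in numbers, counted over reactions of one class), made from 42 reactions that we computed ourselves; as drawn, each is a 1,5-electrocyclisation of a C-vinyl nitrile ylide; they all start from a C-vinyl nitrile ylide with methyl on the nitrile carbon and a second group on the carbanion carbon. Electronic energies throughout, at ωB97M-V/def2-TZVP//B3LYP-D3(BJ)/def2-SVP in the gas phase; barriers are measured from the minimum at the reactant end of the path. Half of the card's barriers lie under 8.9 kcal/mol, half over it; the middle eight tenths reach from 7.8 kcal/mol to 9.3 kcal/mol. For a member left out, the estimate by the others' median lies 0.4 kcal/mol from its calculated barrier on the mean; it comes within two kcal/mol for 98% of the members. Made without this reaction, the estimate is 8.9 kcal/mol. For this reaction the calculation gives a barrier of 7.6 kcal/mol. The range of eight in ten of the card's barriers has this one under its lower end. 1.3 kcal/mol too high: so the estimate came out, a miss larger than the card's mean error of 0.4 kcal/mol. At the saddle point, in eight of ten of the card's reactions C7-C2 measures between 2.41 Å and 2.47 Å; the card's estimate is 2.43 Å, the calculated length 2.48 Å.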